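The forecaster's first thought on seeing the two structures was of the ring they can close: `C[N-:4][N+:6]#[C:8]c1ccccc1.Cl[C:1]#[CH:9]>>C[n:4]1[n:6][c:8](-c2ccccc2)[cH:9][c:1]1Cl`. As drawn, from left to right, this step is a 1,3-dipolar cycloaddition of a nitrile imine to an alkyne. Partner A is `C[N-:4][N+:6]#[C:8]c1ccccc1`, which bears N4, N6 and C8, and partner B is `[CH:9]#[C:1]Cl`, which bears C1 and C9. Partner A is drawn as a chain of three heavy atoms, N4, N6 and C8, with a negative formal charge on N4 and a positive one on N6. The methyl group stands on N4 and the phenyl group on C8. Partner A has a triple bond between N6 and C8, and partner B has one between C1 and C9. The chlorine of partner B stands on C1, and C9 bears a hydrogen. Two bonds form, C8-C9 and N4-C1, and the product is a five-membered ring of N4, N6, C8, C9 and C1. In that ring the methyl group is still on N4, the phenyl group on C8 and the chlorine on C1.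

The forecaster reasoned that this ring would lie strongly downhill of the two partners. The forecaster concluded that the saddle point should therefore sit early, with both forming bonds still long. The two ends of partner A were expected to differ. The forecaster judged C8 to be the larger, softer and more nucleophilic end. The forecaster assumed that the phenyl group would rotate out of the way and leave C8 open. N4 was expected to keep its lone-pair density more tightly. The forecaster reasoned that chlorine would give C1 some positive character through induction, and that C9 would become the better partner for C8. The forecaster inferred that C8-C9 should be the shorter of the two distances at the saddle point, and that N4-C1 should stay the longer one.

For the height of the climb, the forecaster pictured nitrile imines as reactive dipoles with a small energy gap to alkynes. The forecaster argued that the chlorine should lower the acceptor orbital of the alkyne a little and help further. The forecaster also assumed that the complex of the two partners would bring some stabilisation that must be given back before the saddle point could be reached.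

From here on the account is that of the calculation, and the distances at the saddle point come first. The optimised structure has a C8-C9 distance of 2.40 Å at the transition state. The forecast of 2.20 Å for C8-C9 turned out 0.20 Å too short. For the bond at the nitrogen end, the same structure has an N4-C1 distance of 2.44 Å. The forecast of 2.52 Å for N4-C1 turned out 0.08 Å too long, which counts as a hit. The closed ring, for comparison, has a C8-C9 distance of 1.42 Å at the product end of the path and an N4-C1 distance of 1.36 Å.

The energies need a convention: energies are given in electronic energy at M06-2X/def2-TZVP//B3LYP-D3(BJ)/def2-SVP in the gas phase and a barrier is counted from the complex of the two partners, unless something else is named. The climb to the saddle point comes out as a 12.0 kcal/mol barrier at M06-2X/def2-TZVP//B3LYP-D3(BJ)/def2-SVP in the gas phase, in electronic energy, above the complex of the two partners. The blind forecast of 10.0 kcal/mol for the barrier in electronic energy above the complex of the two partners at M06-2X/def2-TZVP//B3LYP-D3(BJ)/def2-SVP in the gas phase turned out 2.0 kcal/mol too low, which counts as a hit. Past the saddle point the path ends in the ring, with a -112.0 kcal/mol reaction energy at M06-2X/def2-TZVP//B3LYP-D3(BJ)/def2-SVP in the gas phase, in electronic energy, between the minima at the two ends of the path.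

What remains is the state of the bonds at the saddle point. Here by bond order is meant the Wiberg bond order in the IAO basis, by charge the IAO charge, at B3LYP-D3(BJ)/def2-SVP. The structure has C8-C9 with a bond order of 0.19 at the transition state and N4-C1 with a bond order of 0.17. Among the bonds that the partners bring along, it has N6-N4 with a bond order of 1.47, C8-N6 with a bond order of 2.07 and C9-C1 with a bond order of 2.62. Between the two molecules, partner A has given up 0.09 e of charge at the transition state, and partner B has taken up 0.09 e of charge at the transition state. Measured against the ring, C8-C9 has covered 15% of the way to its product bond order at the transition state, and N4-C1 has covered 13% of the way to its product bond order. On average the two forming bonds stand at 14% of their change in bond order. C8-C9 and N4-C1 are about equally far along at the transition state. Along the path the bonds change in one stage. As for the place of the saddle point on the path, the blind forecast that the transition state would be early holds: this is an early transition state.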